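In `CC(=O)[N-:4][N+:7](C)=[CH2:5].C[C:9]#[CH:1]>>CC(=O)[N:4]1[N:7](C)[CH2:5][C:9](C)=[CH:1]1` two bonds form, C5-C9 and N4-C1, and two others change order: C5-N7 drops to a single bond and C9-C1 drops to a double bond. No bond breaks outright, and the nitrogen-nitrogen bond is single on both sides as drawn. One partner is a chain of three atoms, N4, N7 and C5, with charges on its two nitrogens: N4 bears the acetyl group and a formal negative charge, while N7 bears a methyl group and a formal positive charge. N7 is double-bonded to C5, a methylene carbon with two hydrogens. The ends of this chain, N4 and C5, are the atoms that take new bonds. The other partner is propyne: its triple bond joins C9, which bears the methyl group, to C1, the terminal carbon with one hydrogen. The labels fix the pairing: the methylene carbon C5 meets the methyl-bearing C9, and N4 meets the terminal C1. Each end of the chain thus bonds to one end of the triple bond, so a ring closes. Counting round the product gives five ring atoms: N4, N7, C5, C9 and C1. Both nitrogens in the product are neutral as drawn, each with three bonds, so the formal charges of the chain are gone. The acetyl group stays on N4 and the methyl group stays on N7. C5 is now a ring methylene between N7 and C9, C9 still bears its methyl group, and C1, still with its hydrogen, is bonded to N4. How high is the barrier to this ring closure? No structure was relaxed in a solvent: each number there rests on single points at the gas-phase geometries and is set against the gas phase; energies are electronic, at B3LYP-D3(BJ)/def2-SVP, the barrier counted from the complex of the two partners; 0.5 kcal/mol or less counts as about the same. The calculation gives this ring closure a barrier of 15.1 kcal/mol in the gas phase. With the conductor-like model, acetonitrile raises the barrier by 0.4 kcal/mol; toluene raises it by 0.3 kcal/mol: both count as about the same as in the gas phase. With SMD, acetonitrile raises the barrier by 0.2 kcal/mol; toluene lowers it by 0.2 kcal/mol: both count as about the same as in the gas phase. The conductor-like model and SMD lie within 0.5 kcal/mol of each other in the barrier, for each solvent. By charge is meant the IAO charge. The labelled atoms are N4, N7, C5, C9 and C1 as drawn: C5-C9 and N4-C1 form at them, C5-N7 drops to a single bond and C9-C1 drops to a double bond. The labelled atoms bear 0.17 e less charge, whatever its sign, at the transition state than at the reactant end of the path. Take 100 steps computed alike whose labelled atoms bear over 0.10 e less charge, signs aside, at the transition state: acetonitrile in the conductor-like model lowers the barrier in 31 of them, leaves it about the same in 36 and raises it in 33; this step is among the 36 with about the same barrier; in SMD acetonitrile leaves this step's barrier about the same.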